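`[CH3:1][OH:8].CCOC[CH:3]=[O:2]`

Look first at what sits around the reacting atoms. C1 is a methyl carbon carrying O8, O8 carries H8, and H1 is one of the hydrogens on C1. C3 is an aldehyde carbon, double-bonded to O2, and its neighbour is a methylene group bearing an ethoxy group. Here is the step as drawn: `[CH3:1][OH:8].CCOC[CH:3]=[O:2]>>[CH2:1]=[O:8].CCOC[CH2:3][OH:2]`. As drawn, from left to right, this step is an uncatalysed transfer of two hydrogens from an alcohol to a carbonyl group. What must change? Two bonds form, H1-C3 and H8-O2, and two break, H1-C1 and O8-H8. C3-O2 drops to a single bond, and C1-O8 rises to a double bond.

What would you expect from the structures alone? The forecaster reasoned that the new carbonyl on C1 would have no alkyl group to support it. It expected the step to cost energy for that reason. It judged that the ethoxy group would soften that cost a little, and that the step would stay uphill. The forecaster argued that no catalyst, charge or metal would be there to polarise the carbonyl. It thought that H1 would get scant electrostatic help on its way between the two carbons. It reasoned that the passage of H8 between the oxygens would only partly make up for this. It expected the group near C3 to help a little, and it expected the uphill balance to push the barrier up a little.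

So how high is the climb? What follows is electronic energy at ωB97M-V/def2-TZVP on geometries from B3LYP-D3(BJ)/def2-SVP in the gas phase wherever nothing else is named, with each barrier counted from the separated molecules. The calculation gives a 30.1 kcal/mol barrier in electronic energy above the separated molecules at ωB97M-V/def2-TZVP//B3LYP-D3(BJ)/def2-SVP in the gas phase. The blind forecast of 40.0 kcal/mol for the barrier in electronic energy above the separated molecules at ωB97M-V/def2-TZVP//B3LYP-D3(BJ)/def2-SVP in the gas phase was 9.9 kcal/mol too high.

Where does that count begin? It begins at the separated molecules. You can also begin at the complex that the two partners form. Begin there and the saddle point carries a 35.9 kcal/mol barrier in electronic energy above the complex of the two partners at ωB97M-V/def2-TZVP//B3LYP-D3(BJ)/def2-SVP in the gas phase. How far apart do the two starting points lie at the level of the geometries? Counted from the complex of the two partners the barrier in electronic energy at B3LYP-D3(BJ)/def2-SVP in the gas phase is 10.2 kcal/mol higher than counted from the separated molecules. One caution: in a basis of this size each partner borrows the other's basis functions once the two are close, which lowers the complex and the transition state by a few kcal/mol against the separated molecules (basis-set superposition).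

Now keep the geometries and change the method. On the geometries optimised at B3LYP-D3(BJ)/def2-SVP, the saddle point's and those of the minima on both sides, the barrier in electronic energy above the separated molecules in the gas phase comes to 20.5 kcal/mol at B3LYP-D3(BJ)/def2-SVP, 28.4 kcal/mol at B3LYP/6-31G(d), 26.2 kcal/mol at B3LYP-D3(BJ)/def2-TZVP, 28.3 kcal/mol at M06-2X/def2-TZVP and 30.1 kcal/mol at ωB97M-V/def2-TZVP. Set each of three methods against the level of the geometries. Going from B3LYP-D3(BJ)/def2-SVP to B3LYP/6-31G(d)//B3LYP-D3(BJ)/def2-SVP, in electronic energy in the gas phase, raises the barrier, counted from the separated molecules, by 7.9 kcal/mol. Next, going from B3LYP-D3(BJ)/def2-SVP to B3LYP-D3(BJ)/def2-TZVP//B3LYP-D3(BJ)/def2-SVP, in electronic energy in the gas phase, raises the barrier, counted from the separated molecules, by 5.7 kcal/mol. And going from B3LYP-D3(BJ)/def2-SVP to M06-2X/def2-TZVP//B3LYP-D3(BJ)/def2-SVP, in electronic energy in the gas phase, raises the barrier, counted from the separated molecules, by 7.8 kcal/mol.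

Where does the step lead? The step has a 1.3 kcal/mol reaction energy in electronic energy between the separate, relaxed molecules of the two sides at ωB97M-V/def2-TZVP//B3LYP-D3(BJ)/def2-SVP in the gas phase. The blind forecast of 5.0 kcal/mol for the reaction energy in electronic energy between the separate, relaxed molecules of the two sides at ωB97M-V/def2-TZVP//B3LYP-D3(BJ)/def2-SVP in the gas phase was 3.7 kcal/mol too high. The path has a 5.3 kcal/mol reaction energy in electronic energy between the minima at the two ends of the path at ωB97M-V/def2-TZVP//B3LYP-D3(BJ)/def2-SVP in the gas phase. The geometries' own method yields a 6.0 kcal/mol reaction energy in electronic energy between the minima at the two ends of the path at B3LYP-D3(BJ)/def2-SVP in the gas phase.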